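`[CH:8]#[N+:2][NH-:5].C[C:6](c1ccoc1)=[O:4]`

The ring in which the bonds change has five atoms: C8, N2 and N5 from one partner, C6 and O4 from the other, as labelled in `[CH:8]#[N+:2][NH-:5].C[C:6](c1ccoc1)=[O:4]>>C[C@:6]1(c2ccoc2)[NH:5][N:2]=[CH:8][O:4]1`. The step drawn here, read from left to right, is a 1,3-dipolar cycloaddition of a nitrile imine to a carbonyl group. On the left, C8 holds one hydrogen and stands at one end of the three-atom chain C8, N2, N5. N2 bears the formal positive charge, and N5 bears the formal negative charge and one hydrogen. The second partner is a ketone: C6 carries a methyl group and a furan ring, and O4 is its carbonyl oxygen. Two bonds form, C8-O4 and N5-C6, and they join the ends of the chain to the two ends of the carbonyl group. O4-C6 drops to a single bond. C8-N2 is drawn triple on the left and double on the right.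

How high is the barrier to this ring closure? From which point is it counted, and what becomes of the number when the method or the surrounding medium is changed?

As the convention for what comes next, energies are given in electronic energy at ωB97M-V/def2-TZVP//B3LYP-D3(BJ)/def2-SVP in the gas phase, unless something else is named, and a barrier is counted from the separated molecules. For the separated molecules, the calculation finds a 9.7 kcal/mol barrier in electronic energy above the separated molecules at ωB97M-V/def2-TZVP//B3LYP-D3(BJ)/def2-SVP in the gas phase. The same saddle point has a 14.6 kcal/mol barrier in electronic energy above the complex of the two partners at ωB97M-V/def2-TZVP//B3LYP-D3(BJ)/def2-SVP in the gas phase. How far apart do the two zeros lie? Counted from the complex of the two partners the barrier in electronic energy at B3LYP-D3(BJ)/def2-SVP in the gas phase is 6.7 kcal/mol higher than counted from the separated molecules. Keep basis-set superposition in mind: with a double-zeta basis, partners that sit close use each other's basis functions, so the complex and the saddle point both come out a few kcal/mol too low relative to the separated molecules.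

The next question concerns the method, with the structures left unchanged. On the geometries optimised at B3LYP-D3(BJ)/def2-SVP, the saddle point's and those of the minima on both sides, the barrier in electronic energy above the separated molecules in the gas phase comes to 7.5 kcal/mol at B3LYP-D3(BJ)/def2-SVP, 12.7 kcal/mol at B3LYP/6-31G(d), 9.9 kcal/mol at M06-2X/6-311+G(d,p), 8.5 kcal/mol at M06-2X/6-31G(d) and 9.7 kcal/mol at ωB97M-V/def2-TZVP. Two of these values can also be stated as shifts. Set against B3LYP-D3(BJ)/def2-SVP, B3LYP/6-31G(d)//B3LYP-D3(BJ)/def2-SVP raises the barrier, counted from the separated molecules, by 5.2 kcal/mol, both in electronic energy in the gas phase. Set against B3LYP-D3(BJ)/def2-SVP, M06-2X/6-311+G(d,p)//B3LYP-D3(BJ)/def2-SVP raises the barrier, counted from the separated molecules, by 2.4 kcal/mol, both in electronic energy in the gas phase.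

Last comes the surrounding medium, treated with two continuum models for each of two solvents. Going from the gas phase to a conductor-like polarizable continuum model of acetonitrile at B3LYP-D3(BJ)/def2-SVP, in electronic energy, raises the barrier, counted from the separated molecules, by 4.2 kcal/mol, while going from the gas phase to the SMD (solvation model based on density) continuum model of acetonitrile at B3LYP-D3(BJ)/def2-SVP, in electronic energy, raises the barrier, counted from the separated molecules, by 3.3 kcal/mol. Going from the gas phase to a conductor-like polarizable continuum model of toluene at B3LYP-D3(BJ)/def2-SVP, in electronic energy, raises the barrier, counted from the separated molecules, by 2.3 kcal/mol, while going from the gas phase to the SMD (solvation model based on density) continuum model of toluene at B3LYP-D3(BJ)/def2-SVP, in electronic energy, raises the barrier, counted from the separated molecules, by 1.6 kcal/mol.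

Where does the step lead? The path shows a reaction energy in electronic energy between the minima at the two ends of the path at B3LYP-D3(BJ)/def2-SVP in the gas phase that comes to -37.9 kcal/mol. The step ends with a reaction energy in electronic energy between the minima at the two ends of the path at ωB97M-V/def2-TZVP//B3LYP-D3(BJ)/def2-SVP in the gas phase that comes to -46.6 kcal/mol.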